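Both paths start from the same two molecules, and I fix those first. One is `[N-:5]=[N+:7]=[O:6]`, a chain of three atoms: N5 at one end with the formal minus, N7 in the centre with the formal plus, O6 at the other end. The other is `CC(C)O[CH:8]=[C:2](C)C`. Its double bond joins C8 and C2. C8 carries a hydrogen and the isopropoxy group. C2 carries two methyl groups. Whichever way it goes, the two ends of the chain add across that double bond. C2-C8 drops to a single bond. O6-N7 drops to a single bond. A ring of five atoms closes, and N7 stays between N5 and O6 in it. That much is common ground.

Now the fork. There are two ways to pair the ends of the chain with the two carbons. I write the methyl-bearing carbon at oxygen path as `[N-:5]=[N+:7]=[O:6].CC(C)O[CH:8]=[C:2](C)C>>CC(C)O[C@H:8]1[N:5]=[N:7][O:6][C:2]1(C)C`. Here O6-C2 forms and N5-C8 forms, giving `CC(C)O[C@H]1N=NOC1(C)C`. I write the methyl-bearing carbon at nitrogen path as `[N-:5]=[N+:7]=[O:6].CC(C)O[CH:8]=[C:2](C)C>>CC(C)O[C@H:8]1[O:6][N:7]=[N:5][C:2]1(C)C`. Here O6-C8 forms and N5-C2 forms, giving `CC(C)O[C@H:8]1[O:6][N:7]=[N:5][C:2]1(C)C`. In that ring C8 holds two oxygens. In the other ring C8 holds one oxygen and one nitrogen.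

Three things are open. How far has each new bond come at each transition state? How high is each barrier? Which atoms carry different charges at the two transition states? I take them in that order.

For the bonds I need the convention. The charges are IAO charges and the bond orders are of Wiberg's kind, in the IAO basis, at B3LYP-D3(BJ)/def2-SVP. At each transition state the reacting atoms form a ring of five atoms. I begin with the methyl-bearing carbon at oxygen path. There, O6-C2 stands at 34% of its change in bond order at the transition state of the methyl-bearing carbon at oxygen path, and N5-C8 stands at 43% of its change in bond order. Now the methyl-bearing carbon at nitrogen path. Here O6-C8 stands at 26% of its change in bond order at the transition state of the methyl-bearing carbon at nitrogen path, and N5-C2 stands at 46% of its change in bond order. Which of these two bonds has come further? At the transition state of the methyl-bearing carbon at nitrogen path, O6-C8 is less advanced than N5-C2. Where do the two transition states stand on their paths? The transition state is early in both paths.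

On to the heights, and I settle the convention for energies. Energies are given in electronic energy at ωB97M-V/def2-TZVP//B3LYP-D3(BJ)/def2-SVP in the gas phase and a barrier is counted from the separated molecules, unless something else is named. I put the two barriers side by side. Going from the methyl-bearing carbon at nitrogen path to the methyl-bearing carbon at oxygen path raises the barrier in electronic energy above the separated molecules at ωB97M-V/def2-TZVP//B3LYP-D3(BJ)/def2-SVP in the gas phase by 3.7 kcal/mol, from 25.6 kcal/mol to 29.3 kcal/mol. Now the verdict. The methyl-bearing carbon at nitrogen path is favoured over the methyl-bearing carbon at oxygen path, of the paths computed. The geometry optimisation has its own pair of barriers, and I set them down too. The barrier in electronic energy above the separated molecules at B3LYP-D3(BJ)/def2-SVP in the gas phase on the methyl-bearing carbon at oxygen path, 23.2 kcal/mol, is higher than that on the methyl-bearing carbon at nitrogen path, 19.5 kcal/mol. I turn to the two ring products. The reaction energy in electronic energy between the separate, relaxed molecules of the two sides at ωB97M-V/def2-TZVP//B3LYP-D3(BJ)/def2-SVP in the gas phase on the methyl-bearing carbon at oxygen path, -13.8 kcal/mol, is higher than that on the methyl-bearing carbon at nitrogen path, -18.3 kcal/mol.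

Back to the transition states, atom by atom, for my third question. The carbons come up now. The optimised structures have C2 with a charge of 0.08 e at the transition state of the methyl-bearing carbon at oxygen path and C8 with a charge of 0.07 e. Beside them stand C8 with a charge of 0.12 e at the transition state of the methyl-bearing carbon at nitrogen path and C2 with a charge of 0.02 e. Now the nitrogen end of the chain. The charge on N5 at the transition state of the methyl-bearing carbon at oxygen path, -0.22 e, is more negative than that at the transition state of the methyl-bearing carbon at nitrogen path, -0.19 e. The oxygen end is left. The charge on O6 at the transition state of the methyl-bearing carbon at nitrogen path, -0.36 e, is more negative than that at the transition state of the methyl-bearing carbon at oxygen path, -0.31 e. Does the charge on O6 at the transition state go with the barrier in this pair? In this pair the lower barrier in electronic energy above the separated molecules at ωB97M-V/def2-TZVP//B3LYP-D3(BJ)/def2-SVP in the gas phase goes with the more negative charge on O6 at the transition state.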